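The (methoxycarbonyl)methyl member is drawn as `COC(=O)CC[C:8](=[O:6])[CH2:7][SiH3:4]>>COC(=O)CC[C:8]([O:6][SiH3:4])=[CH2:7]`, and the 4-pyridyl member as `c1cc(C[C:8](=[O:6])[CH2:7][SiH3:4])ccn1>>c1cc(C[C:8]([O:6][SiH3:4])=[CH2:7])ccn1`. The two reactions shown share their class: either one, taken from left to right as drawn, is a 1,3-shift of a silyl group from carbon to oxygen.

Both reactions share one reacting core of four labelled atoms: Si4, C7, C8 and O6. On the left-hand side of each stands a ketone, with O6 double-bonded to C8 and with C8 joined to the methylene carbon C7, which carries the silyl group through Si4. On the right-hand side of each stands an alkene with a terminal methylene C7 double-bonded to C8, and C8 carries O6, which bears the silyl group through Si4. The right-hand side has a bond that the left-hand side lacks: Si4-O6 forms. Si4-C7 breaks. C7-C8 rises to a double bond, and C8-O6 drops to a single bond. On both sides of both reactions, C8 also bears a methylene carbon outside this core. That carbon is where the members part. In the (methoxycarbonyl)methyl member it carries the (methoxycarbonyl)methyl group, a second methylene ending in the ester group; in the 4-pyridyl member it carries the 4-pyridyl group, a six-membered ring with one nitrogen. On each side, the changed group sits one carbon away from C8, on no atom whose bonds change and next to none.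

What is compared throughout is the electronic reaction energy in the gas phase; both reaction energies are defined alike: the difference between the reactant and the product, each at its lowest located minimum, with the left-hand side subtracted; lower means more negative or less positive, and a lower member is named only where the two differ by more than 1.0 kcal/mol; the four numbers rest on the structures optimised at B3LYP-D3(BJ)/def2-SVP. At B3LYP-D3(BJ)/def2-SVP, -3.9 kcal/mol is computed as the reaction energy of the (methoxycarbonyl)methyl member, -4.8 kcal/mol as that of the 4-pyridyl member, 0.9 kcal/mol from each other: no lower member is named. For the reaction energy at ωB97M-V/def2-TZVP the calculation returns -6.0 kcal/mol for the (methoxycarbonyl)methyl member and -7.1 kcal/mol for the 4-pyridyl member: the 4-pyridyl member is lower in reaction energy by 1.1 kcal/mol. The 4-pyridyl member's reaction energy less the (methoxycarbonyl)methyl member's equals the energy of an exchange on paper, in which the 4-pyridyl member's reaction runs forwards and the (methoxycarbonyl)methyl member's backwards. Putting ωB97M-V/def2-TZVP in place of B3LYP-D3(BJ)/def2-SVP shifts the (methoxycarbonyl)methyl member's reaction energy by -2.1 kcal/mol and the 4-pyridyl member's by -2.3 kcal/mol; that takes the difference from -0.9 kcal/mol to -1.1 kcal/mol: a change of 0.2 kcal/mol. Within the class (196 counted pairs from 185 reactions), 0.6 kcal/mol is the median size of a difference's change, 1.6 kcal/mol that of a reaction energy's shift; in eight pairs out of ten the change is 1.2 kcal/mol or less; 145 pairs can be ranked at B3LYP-D3(BJ)/def2-SVP, and at ωB97M-V/def2-TZVP the ranking is unchanged in 129, reversed in none and lost, as too close, in 16; this pair is one of the pairs counted for the class. Given a further pair from this class, estimate the difference at ωB97M-V/def2-TZVP by the one at B3LYP-D3(BJ)/def2-SVP; eight times out of ten the two lie within 1.2 kcal/mol; of the 145 ranked pairs the ranking survives in 129; a difference changes by 0.6 kcal/mol in the median, a reaction energy on its own shifts by 1.6 kcal/mol: at least twice as much; the accuracy of either level is not what these counts test. Held against that rule, this pair's difference changes by 0.2 kcal/mol, within the rule's 1.2 kcal/mol; no ranking can be given at B3LYP-D3(BJ)/def2-SVP; at ωB97M-V/def2-TZVP the 4-pyridyl member is the lower.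

How often such an estimate holds was counted on some computed cases of the class; for further cases it may hold less often.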